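Student: What does this step do to its reactant, and how far does its barrier depend on the kind of calculation behind it?

Tutor: Let us begin with the groups that sit on the reacting atoms of this step, as drawn: `C[CH:4](N)[NH:9][C:3](N)=O>>[H]/[N:9]=[C:4](\C)N.N[CH:3]=O`. By its class are meant the steps of two public data sets, computed anew, that share its pattern of bonds formed, broken and changed in order between the same elements.

The reactant, `C[CH:4](N)[NH:9][C:3](N)=O`, is a urea with a substituent on one of its nitrogens. That nitrogen is N9. It carries one hydrogen and stands between two carbons, C3 and C4. C3 is the carbonyl carbon of the urea: beside N9 it bears a doubly bonded oxygen and an amino group. C4 is a saturated carbon with four neighbours: a methyl group, an amino group, N9 and the hydrogen H4. C4 therefore carries two nitrogens, and C3 carries two nitrogens as well. The four reacting atoms are C3, C4, N9 and H4.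

Now read across the arrow. One molecule stands on the left and two stand on the right, so the chain of heavy atoms has to part somewhere. It parts at N9-C3, which breaks. The C4-H4 bond breaks too, and H4 passes to the carbonyl carbon, where the new bond C3-H4 forms. The C4-N9 bond rises to a double bond. The methyl group and the amino group on C4 stay where they are, as do the oxygen and the amino group on C3, and N9 keeps its own hydrogen. The products are acetamidine, `[H]/N=C(\C)N`, and formamide, `NC=O`. At the saddle point the reacting atoms form a ring of four atoms.

On geometries from B3LYP-D3(BJ)/def2-SVP throughout: electronic energies in the gas phase, with barriers from the minimum at the reactant end of the path. From B3LYP/def2-SVP to B3LYP-D3(BJ)/def2-SVP this step's barrier goes from 78.1 kcal/mol to 77.4 kcal/mol: by -0.7 kcal/mol. Among the 86 steps of its class computed alike the median move is -0.3 kcal/mol; between -0.7 kcal/mol and +0.2 kcal/mol lie eight of ten: this step lies at the lower edge of that span. Between B3LYP/def2-SVP and B3LYP-D3(BJ)/def2-SVP the class's median move is small, -0.3 kcal/mol: on a next step of this class computed alike it is the allowance that counts: 0.5 kcal/mol around the barrier at B3LYP/def2-SVP with the median added, as in eight of ten or more of these steps. For this step the sum is 77.8 kcal/mol and the barrier at B3LYP-D3(BJ)/def2-SVP 77.4 kcal/mol: 0.4 kcal/mol apart, within the allowance; taken as it is, the barrier at B3LYP/def2-SVP misses that at B3LYP-D3(BJ)/def2-SVP by 0.7 kcal/mol; this step is itself among the 86 steps counted.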